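`N#Cc1cccc([C:8]2=[CH:5][CH2:1][CH2:4]2)c1>>N#Cc1cccc([C:8]([CH:5]=[CH2:1])=[CH2:4])c1`

`O=C(C(F)(F)F)[C:8]1=[CH:5][CH2:1][CH2:4]1>>O=C(C(F)(F)F)[C:8]([CH:5]=[CH2:1])=[CH2:4]`

The two reactions drawn here belong to one class: read from left to right, each is an electrocyclic ring opening of a cyclobutene.

One group separates the two structures: the 3-cyanophenyl member carries a benzene ring with a cyano group at its meta position, and the trifluoroacetyl member carries a carbonyl group bearing a trifluoromethyl group. Apart from that group, both reactants are the same cyclobutene, a ring of four carbon atoms with one double bond. C8 and C5 are joined by that double bond, C5 bears one hydrogen, and C1 and C4 are methylene carbons. The varied group stands on C8, attached through a ring carbon of the benzene ring in the 3-cyanophenyl member and through the carbonyl carbon in the trifluoroacetyl member. C8 is bonded directly to C4, one end of the bond that breaks. That bond is C1-C4, the ring single bond between the two methylene carbons. C5-C8 drops to a single bond, while C1-C5 and C8-C4 each rise to a double bond. Each product is an open-chain diene: C4 is a terminal methylene on C8, C1 is a terminal methylene on C5, and the varied group remains on C8.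

Either member's barrier starts from the reactant at its lowest located minimum; the level and the medium stay the same throughout: B3LYP-D3(BJ)/def2-SVP, in the gas phase; each structure is optimised at B3LYP-D3(BJ)/def2-SVP, and the harmonic frequencies are computed on it at the same level; no lower barrier is named where the two lie within 1.0 kcal/mol; a free energy here means 298.15 K and an ideal gas at 1 atm for every molecule. For the 3-cyanophenyl member the barrier in electronic energy is 35.4 kcal/mol, for the trifluoroacetyl member it is 34.1 kcal/mol; between the two lies a gap of 1.3 kcal/mol, the trifluoroacetyl member being the lower. The barriers in free energy are 33.8 kcal/mol for the 3-cyanophenyl member and 32.8 kcal/mol for the trifluoroacetyl member: 1.0 kcal/mol apart, and so too close to call. The change from electronic energy to free energy moves the 3-cyanophenyl member's barrier by -1.6 kcal/mol and the trifluoroacetyl member's by -1.3 kcal/mol; taken as the trifluoroacetyl member's barrier less the 3-cyanophenyl member's, the gap is -1.3 kcal/mol in electronic energy and -1.0 kcal/mol in free energy, a move of 0.3 kcal/mol. Over 177 counted pairs, made of 120 reactions of this class, a barrier's move has a median size of 1.7 kcal/mol, a gap's move one of 0.4 kcal/mol, and eight of ten gaps move by no more than 0.7 kcal/mol; of the 110 pairs whose gap is called in electronic energy, the order is kept in free energy by 100, turned round by none and too close to call for 10; this pair is one of those counted. Turning to a further pair of the class, take the gap in electronic energy as the estimate of the gap in free energy, usually to within 0.7 kcal/mol; the barriers themselves move at least twice as far: 1.7 kcal/mol in the median against 0.4 kcal/mol; none of these numbers says how accurate the harmonic treatment is. The gap of this pair moves by 0.3 kcal/mol, which lies within the 0.7 kcal/mol of eight in ten; the trifluoroacetyl member has the lower barrier in electronic energy; in free energy the two are too close to call.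

How often such an estimate holds was counted on some computed cases of the class; for further cases it may hold less often.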